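Let us put two members on the board and stay with them for a while: the pentafluorophenyl member and the tert-butyl member. Here is the one, `C[C:4]#[N+:7][CH2-:8].C[C:6]#[C:9]c1c(F)c(F)c(F)c(F)c1F>>C[C:4]1=[N:7][CH2:8][C:9](c2c(F)c(F)c(F)c(F)c2F)=[C:6]1C`, and here is the other, `C[C:4]#[N+:7][CH2-:8].CC(C)(C)[C:9]#[C:6]C>>CC(C)(C)[C:9]1=[C:6](C)[C:4](C)=[N:7][CH2:8]1`. Both start from the same partner, `C[C:4]#[N+:7][CH2-:8]`. We read it from the right: a methylene end at C8 with a formal negative charge, then N7 with a formal positive charge, then C4, which carries a methyl group. The other partner brings the triple bond C6-C9, and C6 carries a methyl group in each of the two drawings.

Now we read the two reactions from left to right, and the same thing happens in each. Two bonds form, C4-C6 and C8-C9. The new bonds tie the two partners to each other at both ends. Each product as drawn holds a five-membered ring with one nitrogen in it. C6-C9 and C4-N7 are drawn triple in the partners and double in the product. The two formal charges of the drawn reactant are gone from the drawn product.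

What differs from member to member? One thing only: the group on C9. C9 is a reacting atom, so the group that varies stands directly on one end of the new bond C8-C9. The other atoms that react, C4, N7, C8 and C6, carry the same groups throughout.

We can sort the six by drawing alone. Five of them carry a phenyl ring on C9, and the sixth, the tert-butyl member, carries a saturated carbon with three methyl groups. Among the five with a ring, three have a single group opposite the bond to C9: fluorine in `CC#Cc1ccc(F)cc1`, bromine in `CC#Cc1ccc(Br)cc1`, and a cyano group in `CC#Cc1ccc(C#N)cc1`. In `CC#Cc1cccc(C(F)(F)F)c1` the single group is a trifluoromethyl group, one position round from there. In `CC#Cc1c(F)c(F)c(F)c(F)c1F` fluorine takes every free position of the ring.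

That gives us six members and three questions to carry along the board. How high is the climb to the transition state in each? Which other quantity changes from member to member along with that climb? And how do the two new bonds stand at the transition state?

We begin with the two ends of the path, with the drawn products in view. What does each ring closure come to in energy? What follows is electronic energy at ωB97M-V/def2-TZVP on geometries from B3LYP-D3(BJ)/def2-SVP in the gas phase wherever nothing else is named, with each barrier counted from the complex of the two partners.

We write down a reaction energy for the 4-fluorophenyl member of -90.5 kcal/mol in electronic energy between the minima at the two ends of the path at ωB97M-V/def2-TZVP//B3LYP-D3(BJ)/def2-SVP in the gas phase as our opening entry. Beside it goes a reaction energy for the 3-(trifluoromethyl)phenyl member of -91.2 kcal/mol in electronic energy between the minima at the two ends of the path at ωB97M-V/def2-TZVP//B3LYP-D3(BJ)/def2-SVP in the gas phase. The next line on the board carries a reaction energy for the 4-bromophenyl member of -90.4 kcal/mol in electronic energy between the minima at the two ends of the path at ωB97M-V/def2-TZVP//B3LYP-D3(BJ)/def2-SVP in the gas phase. The cyano group on the ring brings us to a reaction energy for the 4-cyanophenyl member of -90.1 kcal/mol in electronic energy between the minima at the two ends of the path at ωB97M-V/def2-TZVP//B3LYP-D3(BJ)/def2-SVP in the gas phase. With five fluorines on the ring, the calculation finds a reaction energy for the pentafluorophenyl member of -92.6 kcal/mol in electronic energy between the minima at the two ends of the path at ωB97M-V/def2-TZVP//B3LYP-D3(BJ)/def2-SVP in the gas phase. The saturated carbon on C9 comes in with a reaction energy for the tert-butyl member of -87.6 kcal/mol in electronic energy between the minima at the two ends of the path at ωB97M-V/def2-TZVP//B3LYP-D3(BJ)/def2-SVP in the gas phase.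

Those are six entries in one column. What happens when we set the climb against them? Across the series the barrier in electronic energy above the complex of the two partners at ωB97M-V/def2-TZVP//B3LYP-D3(BJ)/def2-SVP in the gas phase goes up as the reaction energy in electronic energy between the minima at the two ends of the path at ωB97M-V/def2-TZVP//B3LYP-D3(BJ)/def2-SVP in the gas phase goes up. A line through the 6 members gives the barrier in electronic energy above the complex of the two partners at ωB97M-V/def2-TZVP//B3LYP-D3(BJ)/def2-SVP in the gas phase a slope of 1.2 kcal/mol per kcal/mol against the reaction energy in electronic energy between the minima at the two ends of the path at ωB97M-V/def2-TZVP//B3LYP-D3(BJ)/def2-SVP in the gas phase, with r squared 0.92 and a scatter of 0.5 kcal/mol.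

A line deserves a test. We take the tert-butyl member off the board, draw the line through the other five, and ask where it places the member we took away. A line against the reaction energy in electronic energy between the minima at the two ends of the path at ωB97M-V/def2-TZVP//B3LYP-D3(BJ)/def2-SVP in the gas phase that was fitted without the tert-butyl member puts the barrier in electronic energy above the complex of the two partners at ωB97M-V/def2-TZVP//B3LYP-D3(BJ)/def2-SVP in the gas phase of that member at 16.8 kcal/mol, which came out 0.3 kcal/mol too low.

Only now do we write the barriers into a column of their own. The lowest barrier in electronic energy above the complex of the two partners at ωB97M-V/def2-TZVP//B3LYP-D3(BJ)/def2-SVP in the gas phase in the series is 11.0 kcal/mol, for the pentafluorophenyl member. At the other side of the column, the highest barrier in electronic energy above the complex of the two partners at ωB97M-V/def2-TZVP//B3LYP-D3(BJ)/def2-SVP in the gas phase in the series is 17.1 kcal/mol, for the tert-butyl member. The column spans a range of 6.1 kcal/mol between the lowest and the highest value of the barrier in electronic energy above the complex of the two partners at ωB97M-V/def2-TZVP//B3LYP-D3(BJ)/def2-SVP in the gas phase in the series. Four members are still open, and we take them as two pairs. For the pair with fluorine and the trifluoromethyl group, the barrier in electronic energy above the complex of the two partners at ωB97M-V/def2-TZVP//B3LYP-D3(BJ)/def2-SVP in the gas phase for the 4-fluorophenyl member, 14.4 kcal/mol, is higher than that for the 3-(trifluoromethyl)phenyl member, 12.7 kcal/mol. For the pair with bromine and the cyano group, the barrier in electronic energy above the complex of the two partners at ωB97M-V/def2-TZVP//B3LYP-D3(BJ)/def2-SVP in the gas phase for the 4-bromophenyl member, 13.9 kcal/mol, and that for the 4-cyanophenyl member, 13.0 kcal/mol, are about the same.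

Does the reaction energy go along with the barrier here?

Among the six members, in every pair that differs in both, the lower barrier in electronic energy above the complex of the two partners at ωB97M-V/def2-TZVP//B3LYP-D3(BJ)/def2-SVP in the gas phase goes with the lower reaction energy between the minima at the two ends of the path; in three further pairs the barrier differs though the reaction energy does not.

Now the C8-C9 distances at the transition state. The optimised structures show a C8-C9 distance of 2.57 Å at the transition state of the 4-fluorophenyl member, a C8-C9 distance of 2.61 Å at the transition state of the 3-(trifluoromethyl)phenyl member and a C8-C9 distance of 2.60 Å at the transition state of the 4-bromophenyl member. Beside these we write a C8-C9 distance of 2.67 Å at the transition state of the 4-cyanophenyl member, a C8-C9 distance of 2.64 Å at the transition state of the pentafluorophenyl member and a C8-C9 distance of 2.62 Å at the transition state of the tert-butyl member.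

Does this distance go along with the barrier?

Among the six members, in five of the six pairs that differ in both, the lower barrier in electronic energy above the complex of the two partners at ωB97M-V/def2-TZVP//B3LYP-D3(BJ)/def2-SVP in the gas phase goes with the longer C8-C9 distance at the transition state, in the other one with the shorter; in six further pairs the barrier differs though that distance does not.

Bond orders are Wiberg bond orders in the IAO basis, at B3LYP-D3(BJ)/def2-SVP. How far have the two new bonds come at the transition state? The transition state is early in all six members. For the ring with five fluorines, C4-C6 has made 22% of its change in bond order at the transition state of the pentafluorophenyl member, and C8-C9 has made 15% of its change in bond order.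

How evenly do the two bonds change in each member? The transition states carry a synchronicity of 0.88 at the transition state of the 4-fluorophenyl member, a synchronicity of 0.83 at the transition state of the 3-(trifluoromethyl)phenyl member and a synchronicity of 0.85 at the transition state of the 4-bromophenyl member. Alongside these we put a synchronicity of 0.76 at the transition state of the 4-cyanophenyl member, a synchronicity of 0.82 at the transition state of the pentafluorophenyl member and a synchronicity of 0.99 at the transition state of the tert-butyl member.

Two members get a line of their own on the board, one with a ring on C9 and one with the saturated carbon. For the ring with one fluorine, C4-C6 and C8-C9 are about equally far along at the transition state of the 4-fluorophenyl member. And for the saturated carbon, at the transition state of the tert-butyl member, C4-C6 and C8-C9 are about equally far along.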